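`ClC[CH2:2][CH2:7][O:1][CH:6]=[O:4]>>[OH:4][CH:6]=[O:1].ClC[CH:2]=[CH2:7]`

`C[CH2:2][CH2:7][O:1][CH:6]=[O:4]>>C[CH:2]=[CH2:7].[O:1]=[CH:6][OH:4]`

One class holds both reactions shown: taken from left to right as drawn, either one is an ester pyrolysis (syn elimination of an acid from a carboxylic or carbonic ester).

Both reactions share the formate end: the ester carbon C6 carries O1 and O4, O1 is bonded to C7, and C7 to C2, which carries H2. Left-hand side of each: one ester molecule, 3-chloropropyl formate in the 3-chloropropyl member, propyl formate in the propyl member. Right-hand side of each: two molecules, formic acid and an alkene, which is allyl chloride for the 3-chloropropyl member and propene for the propyl member. New on the right: H2-O4 forms. Gone: H2-C2 breaks and C7-O1 breaks. Also, C2-C7 rises to a double bond, O1-C6 rises to a double bond, and C6-O4 drops to a single bond. The changed group is the one on O1, and the two members differ in one chlorine. In the 3-chloropropyl member the chlorine is bonded, on both sides, to the carbon joined to C2: that carbon is next to an atom whose bonds change, and the chlorine itself is one atom further off. The propyl member has a hydrogen there.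

Two reaction energies within 1.0 kcal/mol of each other are too close to call; otherwise the more negative one is named as the lower; one definition serves both members: right-hand side less left-hand side, taken between the separate, relaxed molecules of the two sides; structures are not part of the comparison: reactants and products are those of B3LYP-D3(BJ)/def2-SVP, and so are the harmonic frequencies; only the kind of energy changes; level and medium stay B3LYP-D3(BJ)/def2-SVP and the gas phase; in the free energies the temperature is 298.15 K and each molecule is an ideal gas at 1 atm; both reactions split one molecule into two; the entropy gained with the new free motion enters only the free energy, with a minus sign.

In electronic energy the reaction energy of the 3-chloropropyl member is 22.4 kcal/mol and that of the propyl member 20.2 kcal/mol: a difference of 2.2 kcal/mol, and the propyl member lies lower.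

Taken in free energy, the reaction energy is 7.2 kcal/mol in the 3-chloropropyl member's case and 5.2 kcal/mol in the propyl member's, so that the propyl member lies 2.0 kcal/mol lower.

The propyl member's reaction energy less the 3-chloropropyl member's equals the energy of an exchange on paper, in which the propyl member's reaction runs forwards and the 3-chloropropyl member's backwards.

As the kind of energy changes, the 3-chloropropyl member's reaction energy shifts by -15.2 kcal/mol, the propyl member's by -15.0 kcal/mol; with its sign, the difference is -2.2 kcal/mol before and -2.0 kcal/mol after the change, 0.2 kcal/mol apart.

Within the class (156 counted pairs from 168 reactions), 0.5 kcal/mol is the median size of a difference's change, 14.8 kcal/mol that of a reaction energy's shift; in eight pairs out of ten the change is 1.0 kcal/mol or less; 87 pairs can be ranked in electronic energy, and in free energy the ranking is unchanged in 72, reversed in none and lost, as too close, in 15; this pair was itself counted.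

On a further pair from this class, the difference in electronic energy serves as the estimate in free energy, to within 1.0 kcal/mol eight times out of ten; the lower member stays the lower in 72 of 87 pairs that can be ranked; single reaction energies are shifted at least twice as much, 14.8 kcal/mol against 0.5 kcal/mol in the median; agreement between the two settings is counted; the accuracy of the harmonic treatment is a separate matter.

Carried over unchanged, this pair's difference would be off by 0.2 kcal/mol, within the 1.0 kcal/mol allowed; and the propyl member keeps the lower reaction energy from electronic energy to free energy.

How often such an estimate holds was counted on some computed cases of the class; for further cases it may hold less often.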